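`COC(=O)C[N:8]=[N+:3]=[N-:2].c1coc([C:1]#[CH:4])c1`

Look at the board: two bonds have to be made, N8-C4 and N2-C1, and none has to break, in `COC(=O)C[N:8]=[N+:3]=[N-:2].c1coc([C:1]#[CH:4])c1>>COC(=O)C[n:8]1[n:3][n:2][c:1](-c2ccco2)[cH:4]1`. As drawn, from left to right, this step is a 1,3-dipolar cycloaddition of an azide to an alkyne.

Read the left side with me. In the azide, N8 carries the methylene group that links it to the ester group, N3 stands in the middle of the chain with the formal positive charge, and N2 is the terminal nitrogen with the formal negative charge. In the alkyne, C4 is the terminal carbon with its hydrogen, and C1 carries the furan ring. What pairs with what? N8 goes to C4, and N2 goes to C1, so the two ends of the azide chain reach the two carbons of the triple bond.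

Now read the right side. You see a ring of five atoms, three nitrogens and two carbons, with the ester chain on one nitrogen and the furan ring on one carbon. C4 keeps its hydrogen, C1 keeps the furan ring, and N8 keeps its methylene group. N3-N2 and C4-C1 both stand in that ring as drawn.

You need two conventions for what comes next. Please unless the sentence names something else, read every energy as electronic energy at B3LYP-D3(BJ)/def2-SVP in the gas phase and every barrier as measured from the complex of the two partners. Also, the bond orders are of Wiberg's kind, in the IAO basis.

Now walk along the path with me. Watch the distances N8-C4 and N2-C1: the point at 26% of the stretch of the path in which the bonds change has an electronic energy at B3LYP-D3(BJ)/def2-SVP in the gas phase of 19.9 kcal/mol above the complex of the two partners, with 2.19 Å for N8-C4 (bond order 0.25), 2.31 Å for N2-C1 (0.22).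

Where does the transition state lie? The transition state lies at 29% of the stretch of the path in which the bonds change.

How high is that saddle point? The calculation gives a 20.0 kcal/mol barrier at B3LYP-D3(BJ)/def2-SVP in the gas phase, in electronic energy, above the complex of the two partners. Beside it stands a 23.0 kcal/mol barrier at ωB97M-V/def2-TZVP//B3LYP-D3(BJ)/def2-SVP in the gas phase, in electronic energy, above the complex of the two partners.

How far have the two forming bonds come at that saddle point? Early or late is judged here by the bond orders: on average the two forming bonds have come 21% of their way at the transition state (early under 40%, late over 60%), which makes it early; the place on the way, in per cent of the stretch, is a second measure.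

Go on along the path, and keep your eye on the same four atoms, N8, C4, N2 and C1: the point at 51% of the stretch of the path in which the bonds change has an electronic energy at B3LYP-D3(BJ)/def2-SVP in the gas phase of 11.5 kcal/mol above the complex of the two partners, with 1.90 Å for N8-C4 (bond order 0.62), 2.00 Å for N2-C1 (0.58).

From the point at 51% of that stretch the energy has 80.4 kcal/mol yet to fall to the minimum at the product end of the path. The whole step shows a reaction energy of -68.9 kcal/mol at B3LYP-D3(BJ)/def2-SVP in the gas phase, in electronic energy, between the minima at the two ends of the path.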